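Right, structures first. `C/[C:8](=[NH+:6]\[CH-:5]N)[CH2:2]O>>C/[C:8]([NH:6][CH2:5]N)=[CH:2]\O` I read the left side atom by atom. C2 carries a hydroxyl group and H2, and it is joined to C8. C8 also carries a methyl group, and it is doubly bonded to N6. N6 bears a hydrogen and a formal plus charge. Its other neighbour is C5, which carries an amino group, a hydrogen and a formal minus charge. The two charges sit on neighbouring atoms.

Now the right side. The former H2 stands on C5. C2 still has its hydroxyl group and is doubly bonded to C8. N6 keeps its hydrogen and has lost its charge, and C5 has lost its charge too. So C2-H2 breaks and C5-H2 forms. C8-C2 rises to a double bond, and C8-N6 drops to a single bond. C5-N6 is drawn single on both sides. The atoms between C2 and C5 are C8 and N6. H2 passes from one carbon to the other across that chain. The two sides hold the same atoms. That part is settled, and I move on to the path.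

I fix my terms now. What follows is electronic energy at B3LYP-D3(BJ)/def2-SVP in the gas phase wherever nothing else is named, with each barrier counted from the minimum at the reactant end of the path. Bond orders are Wiberg bond orders in the IAO basis and charges are IAO charges.

H2 is the atom to watch. It has C2 on one side and C5 on the other. I start with C5-H2 and C2-H2: at 24% of the stretch of the path in which the bonds change the electronic energy at B3LYP-D3(BJ)/def2-SVP in the gas phase is 29.8 kcal/mol above the minimum at the reactant end of the path, with C5-H2 at 2.35 Å (bond order 0.05), C2-H2 at 1.15 Å (0.87).

Where does the transition state lie? The transition state comes at 71% of the stretch of the path in which the bonds change. How high does it stand? The calculation finds a barrier in electronic energy above the minimum at the reactant end of the path at B3LYP-D3(BJ)/def2-SVP in the gas phase that comes to 40.2 kcal/mol, alongside a barrier in electronic energy above the minimum at the reactant end of the path at ωB97M-V/def2-TZVP//B3LYP-D3(BJ)/def2-SVP in the gas phase that comes to 39.7 kcal/mol. Does that position count as early or late? Judged by how far the bond changes have come, the transition state is early. The path has a single stage.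

I go back to C5-H2 and C2-H2 at that same spot: at 71% of the stretch of the path in which the bonds change the electronic energy at B3LYP-D3(BJ)/def2-SVP in the gas phase is 40.2 kcal/mol above the minimum at the reactant end of the path, with C5-H2 at 1.77 Å (bond order 0.33), C2-H2 at 1.39 Å (0.54).

The point at 71% of that stretch is not the path's end: its energy stands 65.6 kcal/mol above the minimum at the product end of the path. The step carries a -25.4 kcal/mol reaction energy in electronic energy between the minima at the two ends of the path at B3LYP-D3(BJ)/def2-SVP in the gas phase.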